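`C/[N+:3]([O-:1])=[CH:2]/c1cccs1.COC(=O)OC[C:6]#[CH:7]`

The bonds to be made are C2-C7 and O1-C6, and the reaction that makes them is `C/[N+:3]([O-:1])=[CH:2]/c1cccs1.COC(=O)OC[C:6]#[CH:7]>>COC(=O)OC[C:6]1=[CH:7][C@H:2](c2cccs2)[N:3](C)[O:1]1`. The step drawn here, read from left to right, is a 1,3-dipolar cycloaddition of a nitrone to an alkyne.

What does the nitrone bring? Its N3 carries a methyl group and O1, and a double bond joins N3 to C2. Formally N3 is positive and O1 negative. C2 bears one hydrogen and a thiophene ring, attached through the ring carbon next to sulfur.

What does the alkyne bring? A triple bond joins C6 and C7. C7 is the terminal carbon and bears one hydrogen. C6 bears a methylene group, and that methylene leads through an oxygen to a methyl carbonate group.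

Which end meets which? As drawn, the oxygen O1 goes to the substituted carbon C6, and the carbon C2 goes to the terminal carbon C7.

Is anything broken? The drawing shows no bond cut outright. C2-N3 drops to a single bond, and C7-C6 drops to a double bond.

What is new in the product? A five-membered ring of O1, N3, C2, C7 and C6 now stands, with a double bond between C6 and C7. N3 is neutral and bears O1, C2 and its methyl group. C2 is a stereocentre bearing N3, C7, hydrogen and the thiophene ring. C6 now bears O1, and C7 now bears C2.

Both barriers are electronic energies in the gas phase, counted from the complex of the two partners, on geometries from B3LYP-D3(BJ)/def2-SVP.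

Between B3LYP/def2-SVP and B3LYP-D3(BJ)/def2-SVP this step's barrier moves by -0.6 kcal/mol: from 22.3 kcal/mol to 21.7 kcal/mol. In its class 55 steps are computed alike, median move -1.9 kcal/mol; eight of ten of those steps lie between -3.0 kcal/mol and -0.6 kcal/mol: this step lies at the upper edge of that span. For a next step computed alike, put the B3LYP-D3(BJ)/def2-SVP barrier at the B3LYP/def2-SVP barrier plus the class's median, allowance 1.3 kcal/mol: of the steps counted, eight of ten or more bear that out. If nothing is added, this step's barrier at B3LYP/def2-SVP is 0.6 kcal/mol off the one at B3LYP-D3(BJ)/def2-SVP; the median puts the sum at 20.4 kcal/mol, a distance of 1.3 kcal/mol: within the allowance; on this step the median added makes the miss larger, not smaller. The 55 steps counted include this step.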